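`CCOC(=O)C[CH2:9][C:3](=O)[N:8]=[N+:2]=[N-:1]`

C9-N8, C9-C3 and N8-N2 are the bonds to be made and broken in `CCOC(=O)C[CH2:9][C:3](=O)[N:8]=[N+:2]=[N-:1]>>CCOC(=O)C[CH2:9][N:8]=[C:3]=O.[N:2]#[N:1]`. Of these, C9-N8 forms, while C9-C3 breaks and N8-N2 breaks. C3-N8 rises to a double bond, and N2-N1 rises to a triple bond.

What do the two sides look like atom by atom? On the left, an ethyl ester group stands at one end of a chain of two methylene carbons. C9 is the second of these and is bonded to C3. C3 carries a carbonyl oxygen and N8, and N8 begins the azide chain N8, N2, N1. On the right, C9 is bonded to N8 and C3 stands between N8 and the oxygen, in `CCOC(=O)CCN=C=O`. N2 and N1 have left as `N#N`. The ester group keeps all its bonds.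

As drawn, from left to right, this step is a Curtius rearrangement.

How high is the barrier of this step? One and the same saddle point can be quoted with several numbers, all of them correct, and each number has to say what it counts and from where. For this text the reference is this: barriers are counted from the reactant at its lowest located minimum; unless something else is named they are given in electronic energy, in the gas phase, at ωB97M-V/def2-TZVP//B3LYP-D3(BJ)/def2-SVP. For the path from the azide to the two products, the calculation finds a 29.4 kcal/mol barrier in electronic energy above the reactant at its lowest located minimum at ωB97M-V/def2-TZVP//B3LYP-D3(BJ)/def2-SVP in the gas phase.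

Does that number stay the same when the geometries stay and the level of theory changes? With the saddle point and the minima on both sides kept as optimised at B3LYP-D3(BJ)/def2-SVP, the barrier in electronic energy above the reactant at its lowest located minimum in the gas phase comes to 37.5 kcal/mol at B3LYP-D3(BJ)/def2-SVP, 43.1 kcal/mol at PBE0-D3(BJ)/def2-SVP, 33.7 kcal/mol at ωB97X-D/6-311+G(d,p), 34.8 kcal/mol at ωB97X-D/def2-TZVP and 29.4 kcal/mol at ωB97M-V/def2-TZVP.

How far does each of the other levels stand from the level of the geometries themselves? The answer comes one level at a time. Going from B3LYP-D3(BJ)/def2-SVP to PBE0-D3(BJ)/def2-SVP//B3LYP-D3(BJ)/def2-SVP, in electronic energy in the gas phase, raises the barrier, counted from the reactant at its lowest located minimum, by 5.6 kcal/mol. Next, going from B3LYP-D3(BJ)/def2-SVP to ωB97X-D/6-311+G(d,p)//B3LYP-D3(BJ)/def2-SVP, in electronic energy in the gas phase, lowers the barrier, counted from the reactant at its lowest located minimum, by 3.8 kcal/mol. The third comparison keeps the same functional and changes the basis set: going from B3LYP-D3(BJ)/def2-SVP to ωB97X-D/def2-TZVP//B3LYP-D3(BJ)/def2-SVP, in electronic energy in the gas phase, lowers the barrier, counted from the reactant at its lowest located minimum, by 2.6 kcal/mol.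

Where does the step lead once the saddle point is passed and the isocyanate and dinitrogen stand at the end of the path?

The geometry's own level has a reaction energy in electronic energy between the minima at the two ends of the path at B3LYP-D3(BJ)/def2-SVP in the gas phase that comes to -45.7 kcal/mol. The step also has a reaction energy in electronic energy between the minima at the two ends of the path at ωB97M-V/def2-TZVP//B3LYP-D3(BJ)/def2-SVP in the gas phase that comes to -53.3 kcal/mol.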